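Across the reaction `CC(C)[C@H:5](CC#N)[C:1](=O)[CH:4]=[N+:8]=[N-:6]>>CC(C)[C@H:5](CC#N)[CH:4]=[C:1]=O.[N:8]#[N:6]`, the bonds to be made and broken are these: C5-C4 forms, while C5-C1 and C4-N8 break. As drawn, from left to right, this step is a Wolff rearrangement. The reactant `CC(C)[C@H:5](CC#N)[C:1](=O)[CH:4]=[N+:8]=[N-:6]` is a diazo ketone with one stereocentre, C5. This carbon carries a hydrogen, an isopropyl group, a cyanomethyl group and the carbonyl carbon C1. In the cyanomethyl group, a methylene group separates the cyano group from C5. C1 bears the carbonyl oxygen and has C4 as its other carbon neighbour, and C4 is a carbon with one hydrogen. C4 is doubly bonded to N8, the central nitrogen of the diazo unit, which has the formal positive charge. The terminal nitrogen N6, doubly bonded to N8, has the formal negative charge. The atoms that take part therefore make up a chain running from C5 through C1 and C4 to N8 and N6. The isopropyl and cyanomethyl groups stand outside this chain, and none of their bonds is among those that change. Two bonds break and one forms, and C5 is the atom that changes its carbon partner, from C1 to C4. The products are `CC(C)[C@@H:5]([CH:4]=[C:1]=O)CC#N` and `[N:8]#[N:6]`. The organic product is a ketene: C1-C4 rises to a double bond, C1 now bears the oxygen and C4 alone, and C4 holds its hydrogen and C5. The other product is dinitrogen, with a triple bond between N8 and N6. Electronic energies in the gas phase, barriers from the reactant at its lowest located minimum; both levels on geometries from B3LYP-D3(BJ)/def2-SVP. At M06-2X/def2-TZVP this step's barrier is 37.9 kcal/mol, at ωB97M-V/def2-TZVP 34.1 kcal/mol: a move by -3.8 kcal/mol. That move has a median of -4.0 kcal/mol in its class (97 steps computed alike) and runs from -4.3 kcal/mol to -3.7 kcal/mol in eight of ten: this step lies inside that span. In eight of ten or more of these steps the class's median, added to the barrier at M06-2X/def2-TZVP, gave the barrier at ωB97M-V/def2-TZVP to within 0.3 kcal/mol: on a next step of the class computed alike allow for that much. On this step itself 37.9 kcal/mol with the median added gives 33.9 kcal/mol, 0.2 kcal/mol from the 34.1 kcal/mol at ωB97M-V/def2-TZVP: within that allowance.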